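`c1(/C(=C/[C:3](=O)[CH:6]2[CH2:2][CH2:4][N:5](Cc3ccccc3)[CH2:7][CH2:1]2)O)ccc(Cl)cc1`

A benzyl group sits on N5. On C6 sits C3, a ketone carbon, and from it runs an enol chain ending in a chlorophenyl ring. I write the whole molecule out: `c1(/C(=C/[C:3](=O)[CH:6]2[CH2:2][CH2:4][N:5](Cc3ccccc3)[CH2:7][CH2:1]2)O)ccc(Cl)cc1`. No bond forms or breaks: this is a piperidine ring leaving its chair. I trace the ring: C6-C1-C7-N5-C4-C2, then back to C6. Both energies and geometries rest on OrbMol v2, which is a neural network potential. C1, C2, C4 and C7 carry only hydrogens, while N5 and C6 face each other across the ring, each with its group. Those two ends are what I watch as the ring folds. Which chair do I start from? The chair is the one in which C3 on C6 is equatorial. What shapes bound this step? A chair lies at the start and a twist-boat at the end. What does N5 do along the way? In the chair the angle sum at N5 is about 350°, at the saddle point 347°, in the twist-boat about 340°. And how does the ring as a whole pucker? At the transition state the total pucker of the ring comes to 0.53 Å; it is 0.54 Å in the chair and 0.76 Å in the twist-boat. The potential mimics ωB97M-V/def2-TZVPD. Now I turn to the cost of the fold. The measure is gas-phase electronic energy, from the starting minimum. The ring has to pay a climb of 11.2 kcal/mol to the saddle point. The barrier belongs to one initial conformer. The step ends 3.9 kcal/mol above its start. That leaves 7.3 kcal/mol for the reverse step. The other chair lies beyond this step and was left out.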